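The question: for the reaction `C=C[C:6](C(=O)OC)=[N+:4]=[N-:5].CCOC[C:3]#[CH:2]>>C=C[C@:6]1(C(=O)OC)[N:4]=[N:5][CH:2]=[C:3]1COCC` and its four relatives with other alkynes, how high is the barrier, and which other quantity changes from member to member along with it?

Two bonds have to be made, C6-C3 and N5-C2, and none breaks as drawn. C6-N4 drops to a single bond, and C3-C2, a triple bond in the alkyne, is a double bond in the product. At the transition state the reacting atoms C6, N4, N5, C2 and C3 form a ring of five atoms.

All five members share `C=C[C:6](=[N+:4]=[N-:5])C(=O)OC`, in which C6 carries a vinyl group and a methyl ester group. Every alkyne has hydrogen on C2 and a methylene carbon on C3. What differs is the group on that methylene carbon, which stands between the group and C3. The ethoxy member has the partner `C#CCOCC`, the 3-furyl member `C#CCc1ccoc1`, the methoxymethyl member `C#CCCOC`, the oxazol-2-yl member `C#CCc1ncco1` and the methoxycarbonyloxy member `C#CCOC(=O)OC`. Three groups can be read off these drawings. The ethoxy and methoxycarbonyloxy members have an oxygen atom directly on the methylene carbon. The methoxymethyl member has a second methylene carbon before its oxygen atom. The 3-furyl and oxazol-2-yl members have a ring of five atoms on the methylene carbon.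

How high are the barriers? Every energy here follows one convention: the level is ωB97M-V/def2-TZVP//B3LYP-D3(BJ)/def2-SVP in the gas phase, the energies are given in electronic energy and a barrier is counted from the separated molecules, unless something else is named. Starting with the ethoxy and 3-furyl members, the barrier in electronic energy above the separated molecules at ωB97M-V/def2-TZVP//B3LYP-D3(BJ)/def2-SVP in the gas phase for the ethoxy member, 20.0 kcal/mol, and that for the 3-furyl member, 20.2 kcal/mol, are about the same. Turning to the methoxymethyl and oxazol-2-yl members, the barrier in electronic energy above the separated molecules at ωB97M-V/def2-TZVP//B3LYP-D3(BJ)/def2-SVP in the gas phase for the methoxymethyl member, 21.2 kcal/mol, is higher than that for the oxazol-2-yl member, 18.8 kcal/mol. The fifth partner completes the set: the lowest barrier in electronic energy above the separated molecules at ωB97M-V/def2-TZVP//B3LYP-D3(BJ)/def2-SVP in the gas phase in the series is 17.0 kcal/mol, for the methoxycarbonyloxy member. Across the five members the calculation puts a range of 4.2 kcal/mol between the lowest and the highest value of the barrier in electronic energy above the separated molecules at ωB97M-V/def2-TZVP//B3LYP-D3(BJ)/def2-SVP in the gas phase in the series.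

Does the reaction energy differ from member to member? Ring formation comes with a reaction energy of -44.1 kcal/mol in electronic energy between the separate, relaxed molecules of the two sides at ωB97M-V/def2-TZVP//B3LYP-D3(BJ)/def2-SVP in the gas phase for the ethoxy member. Next comes a reaction energy of -44.7 kcal/mol in electronic energy between the separate, relaxed molecules of the two sides at ωB97M-V/def2-TZVP//B3LYP-D3(BJ)/def2-SVP in the gas phase for the 3-furyl member. Then stands a reaction energy of -43.5 kcal/mol in electronic energy between the separate, relaxed molecules of the two sides at ωB97M-V/def2-TZVP//B3LYP-D3(BJ)/def2-SVP in the gas phase for the methoxymethyl member. A fourth partner brings a reaction energy of -44.5 kcal/mol in electronic energy between the separate, relaxed molecules of the two sides at ωB97M-V/def2-TZVP//B3LYP-D3(BJ)/def2-SVP in the gas phase for the oxazol-2-yl member. The fifth brings a reaction energy of -46.6 kcal/mol in electronic energy between the separate, relaxed molecules of the two sides at ωB97M-V/def2-TZVP//B3LYP-D3(BJ)/def2-SVP in the gas phase for the methoxycarbonyloxy member.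

How far apart are the reacting atoms at the top of the climb? The optimised structures have C6-C3 at 2.32 Å and N5-C2 at 2.10 Å at the transition state of the ethoxy member, C6-C3 at 2.33 Å and N5-C2 at 2.09 Å at the transition state of the 3-furyl member and C6-C3 at 2.33 Å and N5-C2 at 2.09 Å at the transition state of the methoxymethyl member. The other two have C6-C3 at 2.31 Å and N5-C2 at 2.11 Å at the transition state of the oxazol-2-yl member and C6-C3 at 2.31 Å and N5-C2 at 2.10 Å at the transition state of the methoxycarbonyloxy member.

Bond change needs a yardstick: bond orders are Wiberg bond orders in the IAO basis and charges are IAO charges, at B3LYP-D3(BJ)/def2-SVP. The transition state is early in all five members. The two forming bonds have made 30% of their change in bond order on average at the transition state of the oxazol-2-yl member, and the two forming bonds have made 30% of their change in bond order on average at the transition state of the methoxycarbonyloxy member. Two members also allow a statement on the pair of new bonds. At the transition state of the oxazol-2-yl member, N5-C2 and C6-C3 are about equally far along. At the transition state of the methoxycarbonyloxy member, N5-C2 and C6-C3 are about equally far along.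

How evenly do the two forming bonds change across the series? The calculation assigns a synchronicity of 0.91 at the transition state of the ethoxy member, a synchronicity of 0.91 at the transition state of the 3-furyl member and a synchronicity of 0.90 at the transition state of the methoxymethyl member. The other two members have a synchronicity of 0.93 at the transition state of the oxazol-2-yl member and a synchronicity of 0.92 at the transition state of the methoxycarbonyloxy member.

What of the charge at C2, the carbon that takes up the bond to N5? The optimised structures have C2 with a charge of -0.22 e at the transition state of the ethoxy member, C2 with a charge of -0.23 e at the transition state of the 3-furyl member and C2 with a charge of -0.23 e at the transition state of the methoxymethyl member. The other two have C2 with a charge of -0.22 e at the transition state of the oxazol-2-yl member and C2 with a charge of -0.21 e at the transition state of the methoxycarbonyloxy member.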